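Notes on one step: `n12CCCCc2cc(n1)-c1c[c:4](ccn1)[Cl:1].[n-:6]1cccc1>>[Cl-:1].n1c(c[c:4](-[n:6]2cccc2)cc1)-c1nn2c(c1)CCCC2`.

On seeing these structures, the forecaster reasoned that attack of N6 at C4 would let negative charge flow onto the ring nitrogen. It thought that this single nitrogen would be the only activation of the ring. It expected the fused pyrazole substituent to have a mild inductive effect at most. The forecaster judged that the pyrrolide would be only a moderate nucleophile because its charge would be shared around its ring. It expected chloride to be a good leaving group and a much more stable anion, so the forecaster concluded that the step should clearly give off energy. It pictured chloride leaving as the nitrogen bonds, in one concerted step. The forecaster reasoned that such a step should have a transition state somewhat early on the forming bond. The C4-N6 distance should stay well above a normal single bond, and the Cl1-C4 bond should be moderately stretched beyond its usual length.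

For the barrier, the forecaster reasoned that the charge-dipole attraction between the partners would have to be partly given up, along with the contacts to ring hydrogens. It expected the aromatic ring to be disrupted too, and it thought that the delocalized pyrrolide charge would make attack less favorable than for a hard, localized anion. Against this, the forecaster argued that an anion in the gas phase should be reactive.

Back to the drawing. In the six-membered ring, C4 stands para to the ring nitrogen and carries Cl1. N6 is the anionic nitrogen of the five-membered ring. The C4-N6 bond forms and the Cl1-C4 bond breaks.

In kind, the step is an attack by an anionic nucleophile at a halogen-bearing aromatic carbon.

The structures and energies come from the neural network potential OrbMol v2.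

Counting starts at the complex of both partners, with gas-phase electronic energy.

The computation yields a barrier of 15.2 kcal/mol. The blind guess of 16.0 kcal/mol for the barrier proved 0.8 kcal/mol too high. Overall this step carries a -41.1 kcal/mol reaction energy from the first minimum to the last, with the products together as one complex. The start is one located arrangement of the partners, in one conformer, which need not be the lowest.

Bond orders next. GFN2-xTB provided charges and Wiberg bond orders. The saddle point shows a C4-N6 bond order of 0.35 in the transition state beside a Cl1-C4 bond order of 0.90. Between the partners, the pyrrolide has given up electron density at the saddle point, and the substrate has taken up electron density at the saddle point.

Now the distances, starting with the forming bond. The product has C4-N6 at 1.41 Å at the product end of the path, and the optimised saddle point shows C4-N6 of length 2.04 Å in the transition structure. The forecast of 1.90 Å for C4-N6 came out 0.14 Å too short.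

For the breaking bond, the reactant has Cl1-C4 of length 1.74 Å in the path's first minimum, and the saddle point has Cl1-C4 measuring 1.78 Å at the transition state. The forecast of 2.10 Å for Cl1-C4 was 0.32 Å too long. The potential imitates ωB97M-V in def2-TZVPD. The energy of the saddle point was lowered by three tenths of a kcal/mol, to agree with DFT on like steps.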